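`C=[C:3]([CH:9]=O)[CH:7](C)[O:1]N`

Bonds to make and break, by label: what happens to C9-O1, C3-C9, C7-O1 and C7-C3 in `C=[C:3]([CH:9]=O)[CH:7](C)[O:1]N>>C=[C:3]=[CH:7]C.N[O:1][CH:9]=O`? In this step, as in every member of its class, a carbon-oxygen bond forms, a carbon-carbon bond breaks, a carbon-oxygen bond breaks and a carbon-carbon single bond becomes a double bond; the members are steps that start from one molecule, all from two public data sets and recomputed here. The sorting looks at the changing bonds and at which of them share an atom, at nothing beyond in the molecule; the members hold up to 10 non-hydrogen atoms.

The one reactant, `C=[C:3]([CH:9]=O)[CH:7](C)[O:1]N`, is an open chain that branches at C3. C3 is an alkene carbon: it carries a terminal methylene by a double bond, and the formyl carbon C9 and the carbon C7 by single bonds. C7 bears a methyl group, one hydrogen and O1. O1 links C7 to an amino group, giving an oxygen-nitrogen single bond with the nitrogen at the chain end. C9 bears one hydrogen and a double bond to its own oxygen.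

C9-O1 forms, C3-C9 breaks, C7-O1 breaks, and C7-C3 rises to a double bond. At the saddle point the reacting atoms form a ring of four atoms, running O1, C7, C3, C9. Two molecules come out. `C=[C:3]=[CH:7]C` is an allene, with C3 now double-bonded on both sides, to the methylene carbon and to C7. In `N[O:1][CH:9]=O`, C9 now bears O1 where it bore C3, making a formyl group on the oxygen of the amino-oxygen unit.

Both barriers are electronic energies in the gas phase, counted from the minimum at the reactant end of the path, on geometries from B3LYP-D3(BJ)/def2-SVP. Between B3LYP-D3(BJ)/def2-SVP and ωB97M-V/def2-TZVP this step's barrier moves by +6.2 kcal/mol: from 62.6 kcal/mol to 68.8 kcal/mol. Over 343 steps of the class, computed alike, that change has a median of +3.6 kcal/mol; its middle eight tenths run from +0.9 kcal/mol to +6.6 kcal/mol: this step lies inside that span. For a next step computed alike expect the barrier at ωB97M-V/def2-TZVP within 3.0 kcal/mol of its barrier at B3LYP-D3(BJ)/def2-SVP plus the class's median: of the steps counted, eight of ten or more bear that out. Taken as it is, this step's barrier at B3LYP-D3(BJ)/def2-SVP misses the one at ωB97M-V/def2-TZVP by 6.2 kcal/mol; the class's median added gives a sum of 66.2 kcal/mol, 2.6 kcal/mol away: within the allowance. This step is itself among the 343 steps counted.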